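In `C1COC(/[CH:2]=[CH:4]\[CH2:8][N:7]=[N+:3]=[N-:1])O1>>C1COC([C@@H:2]([N:1]=[N+:3]=[N-:7])[CH:4]=[CH2:8])O1`, N1-C2 forms and N7-C8 breaks. I read the left side atom by atom. C8 carries the azide through N7, N3 stands between N7 and N1, and N1 is the terminal nitrogen. C8 is joined to C4, C4 is double-bonded to C2, and C2 is joined to a five-membered ring with two oxygens. On the right, N1 is the nitrogen on carbon and N7 is the terminal one. C4-C2 drops to a single bond. C8-C4 rises to a double bond. The ring stays as drawn, and C8 is now a methylene end. As drawn, from left to right, this step is a [3,3]-sigmatropic shift of an allylic azide (Winstein rearrangement).

That settles the atoms. Now I want the height of the saddle point. How high is it, and how much does that number depend on the level I read it at? The saddle point and the minima on both sides were optimised at B3LYP-D3(BJ)/def2-SVP. I keep those structures and put the same question to three other levels. I take B3LYP/def2-SVP, then PBE0-D3(BJ)/def2-SVP, then ωB97X-D/6-311+G(d,p), the one name here with another basis set. Each is a single point on the same structures. What does each level do to the barrier? Before I write any energy, one convention: read every energy as electronic energy at B3LYP-D3(BJ)/def2-SVP in the gas phase unless the sentence names something else, and every barrier as measured from the reactant at its lowest located minimum.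

I take what each level does before any height. From B3LYP-D3(BJ)/def2-SVP to B3LYP/def2-SVP//B3LYP-D3(BJ)/def2-SVP the barrier, counted from the reactant at its lowest located minimum, rises by 2.0 kcal/mol; both barriers are in electronic energy in the gas phase. I note that and move to the next name. From B3LYP-D3(BJ)/def2-SVP to PBE0-D3(BJ)/def2-SVP//B3LYP-D3(BJ)/def2-SVP the barrier, counted from the reactant at its lowest located minimum, rises by 2.7 kcal/mol; both barriers are in electronic energy in the gas phase. One name remains, the one with the other basis set. From B3LYP-D3(BJ)/def2-SVP to ωB97X-D/6-311+G(d,p)//B3LYP-D3(BJ)/def2-SVP the barrier, counted from the reactant at its lowest located minimum, rises by 3.8 kcal/mol; both barriers are in electronic energy in the gas phase.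

Now the heights, beginning with the level of the structures and then in the same order. The step has a barrier of 25.5 kcal/mol in electronic energy above the reactant at its lowest located minimum at B3LYP-D3(BJ)/def2-SVP in the gas phase. Next I write a barrier of 27.5 kcal/mol in electronic energy above the reactant at its lowest located minimum at B3LYP/def2-SVP//B3LYP-D3(BJ)/def2-SVP in the gas phase. Then comes a barrier of 28.2 kcal/mol in electronic energy above the reactant at its lowest located minimum at PBE0-D3(BJ)/def2-SVP//B3LYP-D3(BJ)/def2-SVP in the gas phase. The fourth number on my list is a barrier of 29.3 kcal/mol in electronic energy above the reactant at its lowest located minimum at ωB97X-D/6-311+G(d,p)//B3LYP-D3(BJ)/def2-SVP in the gas phase.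

One question remains, at the other end of the path. Both structures hold one azide, one carbon-carbon double bond and the same ring. What sign does the reaction energy carry, level by level? I begin with a -0.4 kcal/mol reaction energy in electronic energy between the reactant and the product, each at its lowest located minimum at B3LYP-D3(BJ)/def2-SVP in the gas phase. The next level gives a 0.2 kcal/mol reaction energy in electronic energy between the reactant and the product, each at its lowest located minimum at B3LYP/def2-SVP//B3LYP-D3(BJ)/def2-SVP in the gas phase. Then I note a -0.5 kcal/mol reaction energy in electronic energy between the reactant and the product, each at its lowest located minimum at PBE0-D3(BJ)/def2-SVP//B3LYP-D3(BJ)/def2-SVP in the gas phase. I close with a -0.7 kcal/mol reaction energy in electronic energy between the reactant and the product, each at its lowest located minimum at ωB97X-D/6-311+G(d,p)//B3LYP-D3(BJ)/def2-SVP in the gas phase.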